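`[H]/[N:4]=[C:3]1/[CH:5]=[C:7](O)O[C:8]1=C`

Let us put the bonds on the whiteboard. C7-C8 forms, and C8-C3 breaks. Around these two, the drawn structures show that C3-C5 rises to a double bond while C7-C5 drops to a single bond. The labelled equation is `[H]/[N:4]=[C:3]1/[CH:5]=[C:7](O)O[C:8]1=C>>C=[C:8]1O[C:7]1(O)[CH:5]=[C:3]=[NH:4]`.

We read the reactant `[H]/[N:4]=[C:3]1/[CH:5]=[C:7](O)O[C:8]1=C` atom by atom. It is a five-membered ring holding C3, C5, C7, an oxygen and C8. C3 carries the exocyclic imine nitrogen N4, C7 carries a hydroxyl group, and C8 carries an exocyclic methylene group. In the product `C=[C:8]1O[C:7]1(O)[CH:5]=[C:3]=[NH:4]` the ring has three members: C8, the oxygen and C7. C7 keeps its hydroxyl group and now bears a chain that runs through C5 and C3 out to N4, with C3 doubly bonded on both sides.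

At the saddle point, four of the five labelled atoms form a ring, and one bond that changes only in its computed order, C3-N4, lies outside that ring.

The saddle point and the minima on both sides of it were optimised at B3LYP-D3(BJ)/def2-SVP, and each of the other levels is a single point on those structures. What do we want to know? How high is the barrier at the geometry's own level? What do the two other levels give for it, and by how much does each differ from the starting value? What does the step cost from one end of the path to the other?

Here is our convention: unless something else is named, an energy here is an electronic energy at B3LYP-D3(BJ)/def2-SVP in the gas phase, and a barrier is counted from the minimum at the reactant end of the path.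

For the height of the step we write that with the saddle point and the minima on both sides kept as optimised at B3LYP-D3(BJ)/def2-SVP, the barrier in electronic energy above the minimum at the reactant end of the path in the gas phase comes to 87.0 kcal/mol at B3LYP-D3(BJ)/def2-SVP, 86.4 kcal/mol at M06-2X/def2-TZVP and 86.9 kcal/mol at ωB97M-V/def2-TZVP.

Then the two ends of the path. At the geometry's own level we have a 49.3 kcal/mol reaction energy in electronic energy between the minima at the two ends of the path at B3LYP-D3(BJ)/def2-SVP in the gas phase. The next level in our order gives a 46.0 kcal/mol reaction energy in electronic energy between the minima at the two ends of the path at M06-2X/def2-TZVP//B3LYP-D3(BJ)/def2-SVP in the gas phase. The remaining one gives a 46.6 kcal/mol reaction energy in electronic energy between the minima at the two ends of the path at ωB97M-V/def2-TZVP//B3LYP-D3(BJ)/def2-SVP in the gas phase.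

Now the shifts of the barrier, in the same order of levels. In the calculation, going from B3LYP-D3(BJ)/def2-SVP to M06-2X/def2-TZVP//B3LYP-D3(BJ)/def2-SVP, in electronic energy in the gas phase, moves the barrier, counted from the minimum at the reactant end of the path, by 0.7 kcal/mol, which counts as about the same. For the other level, going from B3LYP-D3(BJ)/def2-SVP to ωB97M-V/def2-TZVP//B3LYP-D3(BJ)/def2-SVP, in electronic energy in the gas phase, moves the barrier, counted from the minimum at the reactant end of the path, by 0.1 kcal/mol, which counts as about the same.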